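`C/[N:8]=[N+:1](\C)[N-:3]c1ccccc1.Br[C:2]#[CH:5]>>C[N:8]1[N:1](C)[N:3](c2ccccc2)[C:2](Br)=[CH:5]1`

`C/[N:8]=[N+:1](\C)[N-:3]c1c(F)c(F)c(F)c(F)c1F.Br[C:2]#[CH:5]>>C[N:8]1[N:1](C)[N:3](c2c(F)c(F)c(F)c(F)c2F)[C:2](Br)=[CH:5]1`

Read from left to right, both reactions drawn here are of one class: each is a 1,3-dipolar cycloaddition of an azimine to an alkyne.

The phenyl member has a phenyl ring on N3, the pentafluorophenyl member a pentafluorophenyl ring on the same atom, its five ring hydrogens replaced by fluorine, and that is the one difference between the two drawings. Everything else is shared. The azimine is a chain of three nitrogens: N8, N1 and N3. N8 carries a methyl group and a double bond to N1; N1 carries the second methyl group and the formal positive charge; N3 carries the aryl ring and the formal negative charge. The partner in both reactions is bromoacetylene, with bromine on C2 and hydrogen on C5, the two carbons joined by a triple bond. Two bonds form: N8-C5 and N3-C2. No bond breaks outright. N8-N1 drops to a single bond, and C5-C2 stands as a double bond in the product. The changed ring sits directly on N3, an atom that takes a new bond; its fluorines stand on the ring carbons around the carbon bonded to N3. Each product is a neutral five-membered ring of N8, N1, N3, C2 and C5, and every substituent stays on the atom that carried it.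

A gap is called only where it is larger than 1.0 kcal/mol; no structure is optimised anew in the solvent model: the geometries are the gas-phase ones; electronic energy and the level B3LYP-D3(BJ)/def2-SVP apply to every barrier here; a barrier means, for both members, the height above the separated molecules.

The phenyl member comes to a barrier of 11.0 kcal/mol in the gas phase, the pentafluorophenyl member to one of 11.8 kcal/mol; with 0.8 kcal/mol between the two, the barriers are too close to call.

In a conductor-like polarizable continuum model of acetonitrile the barrier is 12.8 kcal/mol for the phenyl member and 14.3 kcal/mol for the pentafluorophenyl member: the two lie 1.5 kcal/mol apart, and the phenyl member has the lower barrier.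

The change from the gas phase to the conductor-like model of acetonitrile moves the phenyl member's barrier by +1.8 kcal/mol and the pentafluorophenyl member's by +2.5 kcal/mol; the pentafluorophenyl member's barrier less the phenyl member's makes a gap of +0.8 kcal/mol before the change and of +1.5 kcal/mol after, a move of 0.7 kcal/mol.

With 354 pairs of 297 reactions of this class counted, barriers move by 3.7 kcal/mol in the median, gaps by 1.1 kcal/mol, each taken without its sign; in eight of ten pairs the gap moves by 2.1 kcal/mol at most; the order that is called in the gas phase, in 213 pairs, stands in the conductor-like model of acetonitrile in 173, is turned round in 2 and is too close to call in 38; the class's count takes in this pair too.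

If a further pair of this class is in question, the gap in the conductor-like model of acetonitrile is estimated as the gap in the gas phase, plus or minus 2.1 kcal/mol in eight cases of ten; the barriers themselves move at least twice as far: 3.7 kcal/mol in the median against 1.1 kcal/mol; how true the continuum model is lies outside these numbers.

With 0.7 kcal/mol, the move of this pair's gap lies within the allowance of 2.1 kcal/mol; and an order that cannot be called in the gas phase is called in the conductor-like model of acetonitrile: the lower barrier is the phenyl member's.

How often such an estimate holds was counted on some computed cases of the class; for further cases it may hold less often.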